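I begin with the forecaster's first thought. It starts from this drawing: `FC(F)c1ccc([C:2]2=[CH:4][C:9](=[O:7])[C:3](=[O:10])[O:5]2)cc1>>FC(F)c1ccc([C:2]([CH:4]=[C:9]=[O:7])=[O:5])cc1.[C-:3]#[O+:10]`. The step drawn here, read from left to right, is a loss of carbon monoxide from a furan-2,3-dione to an alpha-oxoketene.

I read the ring before anything else. It has five atoms: C2, C4, C9, C3 and O5. C9 carries O7. C3 carries O10. C2 carries the aryl ring with its difluoromethyl group. C2 and C4 share the one ring double bond. Two bonds break: O5-C3 and C3-C9. That frees C3, and it goes off with O10 as carbon monoxide. C3-O10 rises to a triple bond. O5-C2 rises to a double bond. C9-C4 rises to a double bond. C4-C2 drops to a single bond. The open chain ends in a ketene at C9 and a ketone at C2.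

The forecaster pictured the ring unfolding around the departure of C3. It reasoned that the two bonds would part unevenly. It argued that O5 could readily take up electron density on its way to a carbonyl oxygen. The forecaster expected O5-C3 to be clearly more stretched than C3-C9 at the saddle point. The forecaster thought C3-C9 would still keep partial bonding there. It reasoned that two very stable products should keep the barrier down, but it was mistaken about the alpha-oxoketene, which is a highly reactive species. It assumed that a large release of energy should pull the saddle point toward the reactant side. The forecaster judged that bond breaking would be only partly advanced. The forecaster concluded that the transition state would be central. It guessed one length for each bond and one barrier.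

Now I go to the calculation, one bond at a time. I take the carbon-oxygen bond of the ring. The optimised ring has O5-C3 measuring 1.39 Å at the reactant end of the path. Next comes O5-C3 measuring 2.07 Å at the transition state. The forecast of 1.95 Å for O5-C3 is 0.12 Å shorter than the calculated value and counts as a hit.

Now the carbon-carbon bond. The same ring holds C3-C9 measuring 1.56 Å at the reactant end of the path. Next comes C3-C9 measuring 2.07 Å at the transition state. On this second length, the forecast of 1.72 Å for C3-C9 is 0.35 Å shorter than the calculated value.

I stay at the saddle point. It carries a single imaginary frequency of 262i cm-1. How does that motion divide between the two bonds? O5-C3 makes up 35% of the stretching of the two breaking bonds in the imaginary mode, and C3-C9 makes up 65% of the stretching of the two breaking bonds in the imaginary mode.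

Lengths alone leave me short. I want bond orders too, and charges. The bond orders are of Wiberg's kind, in the IAO basis and the charges are IAO charges, at B3LYP-D3(BJ)/def2-SVP. The bond order of O5-C3 at the transition state, 0.25, is smaller than that of C3-C9, 0.36. Around that pair stand a bond order of 1.55 for O5-C2 at the transition state, a bond order of 1.44 for C9-C4 and a bond order of 1.20 for C4-C2. The departing unit has a bond order of 2.39 for C3-O10. The ketene end has a bond order of 1.95 for O7-C9.

The charges come next. At the departing carbon I find 0.47 e on C3 at the reactant end of the path and 0.27 e on C3 at the transition state. At the ring ketone carbon I find 0.29 e on C9 at the reactant end of the path and 0.43 e on C9 at the transition state.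

What shape does the path take? The path has a single stage. For the sequence, along the path O5-C3 changes before C3-C9.

How far have the two bonds come? O5-C3 stands at 76% of its change in bond order at the transition state. C3-C9 stands at 59% of its change in bond order. At the transition state, C3-C9 is less advanced than O5-C3. On average the two breaking bonds stand at 67% of their change in bond order at the transition state. Now the look of the saddle point as a whole: the blind forecast that the transition state would be central does not hold: this is a late transition state.

One question remains, and it is the height. What follows is electronic energy at ωB97M-V/def2-TZVP on geometries from B3LYP-D3(BJ)/def2-SVP in the gas phase wherever nothing else is named, with each barrier counted from the minimum at the reactant end of the path. I take the whole step first. The two ends of the path are separated by a reaction energy of 11.9 kcal/mol in electronic energy between the minima at the two ends of the path at ωB97M-V/def2-TZVP//B3LYP-D3(BJ)/def2-SVP in the gas phase. At this level the step is uphill in electronic energy, so the forecaster's guess of a large release of energy does not hold.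

Now the surroundings of the molecule. Going from the gas phase to a conductor-like polarizable continuum model of toluene at B3LYP-D3(BJ)/def2-SVP, in electronic energy, raises the barrier, counted from the reactant at its lowest located minimum, by 1.9 kcal/mol. Going from the gas phase to a conductor-like polarizable continuum model of acetonitrile at B3LYP-D3(BJ)/def2-SVP, in electronic energy, raises the barrier, counted from the reactant at its lowest located minimum, by 3.5 kcal/mol.

Back to the bare molecule, and to the climb itself. Keeping the structures of the saddle point and of the minima on both sides as B3LYP-D3(BJ)/def2-SVP gave them, the barrier in electronic energy above the minimum at the reactant end of the path in the gas phase is 28.1 kcal/mol at B3LYP-D3(BJ)/def2-SVP, 27.2 kcal/mol at B3LYP-D3(BJ)/6-31G(d), 34.4 kcal/mol at PBE0-D3(BJ)/def2-SVP, 32.7 kcal/mol at ωB97X-D/def2-SVP and 27.8 kcal/mol at ωB97M-V/def2-TZVP. The blind forecast of 32.0 kcal/mol for the barrier in electronic energy above the minimum at the reactant end of the path at ωB97M-V/def2-TZVP//B3LYP-D3(BJ)/def2-SVP in the gas phase lies 4.2 kcal/mol over the calculated value.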